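Reading this as a synthetic chemist, I start with what the forecaster had in front of it: the drawings of the two ends of the step, the bonds that change, the level and the medium. It had nothing from the calculation, no energy, no distance and no charge. The step on that drawing is `C[C:8]1([C:6](=O)c2cccnc2)[CH:4]=[CH:1][CH:5]=[CH:9]1>>C[C:8]1=[CH:9][CH:5]=[CH:1][C@H:4]1[C:6](=O)c1cccnc1`. The step drawn here, read from left to right, is a [1,5]-sigmatropic shift of an acyl group around a cyclopentadiene ring.

Take the left-hand side first. The five-membered ring is made of C8, C4, C1, C5 and C9, with double bonds drawn at C4-C1 and C5-C9. C8 is the saturated ring carbon. It bears a methyl group and the ketone carbon C6, and C6 in turn bears a pyridine ring. On the right-hand side C6 is bonded to C4, which still carries a hydrogen, and C8 keeps its methyl group and has become a ring carbon with a double bond. C4 is a direct neighbour of C8 in the ring, so the acyl group moves by one ring position. C6-C8 breaks and C6-C4 forms. C8-C9 rises to a double bond and C1-C5 rises to a double bond, while C4-C1 drops to a single bond and C5-C9 drops to a single bond. The carbon-oxygen double bond and the pyridine ring are drawn the same on both sides.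

What a chemist wants to know about a rearrangement like this is how hard the climb is and what the top of it looks like. From these structures the forecaster reasoned that an acyl group should move easily around a cyclopentadiene ring. The forecaster argued that the carbonyl carbon should reach the ring through its sigma orbital and through its low-lying carbonyl pi system, and that this should steady the bridged arrangement. It expected the pyridine ring to extend that conjugation and to trim the barrier a little more. The forecaster concluded that the barrier should be low for a shift of this sort. For the geometry, the forecaster pictured C6 swinging from C8 over to the adjacent C4. The forecaster thought the two ends nearly mirror forms of each other, and it reasoned that the transition state should be close to symmetric. It expected C6-C8 to be stretched and C6-C4 to be slightly longer still. The forecaster judged the transition state central.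

Now for the calculation. Energies are given in electronic energy at ωB97M-V/def2-TZVP//B3LYP-D3(BJ)/def2-SVP in the gas phase and a barrier is counted from the minimum at the reactant end of the path, unless something else is named. How high is the climb? The calculation sets the step at a barrier of 26.8 kcal/mol at ωB97M-V/def2-TZVP//B3LYP-D3(BJ)/def2-SVP in the gas phase, in electronic energy, above the minimum at the reactant end of the path. The blind forecast of 22.0 kcal/mol for the barrier in electronic energy above the minimum at the reactant end of the path at ωB97M-V/def2-TZVP//B3LYP-D3(BJ)/def2-SVP in the gas phase proved 4.8 kcal/mol too low. Across the step it gives a -4.3 kcal/mol reaction energy at ωB97M-V/def2-TZVP//B3LYP-D3(BJ)/def2-SVP in the gas phase, in electronic energy, between the minima at the two ends of the path.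

Next come the distances around the moving carbon. The optimised reactant has a C6-C8 distance of 1.55 Å at the reactant end of the path, and the saddle point has a C6-C8 distance of 1.97 Å at the transition state. The forecast of 2.12 Å for C6-C8 proved 0.15 Å too long, which counts as a hit. On the other side of C6, the same saddle point shows a C6-C4 distance of 1.99 Å. The forecast of 2.20 Å for C6-C4 proved 0.21 Å too long. The finished product has a C6-C4 distance of 1.53 Å at the product end of the path. C6-C4 at the transition state, 1.99 Å, and C6-C8, 1.97 Å, are about the same.

The charges are IAO charges and the bond orders are of Wiberg's kind, in the IAO basis, at B3LYP-D3(BJ)/def2-SVP. The two bonds to C6 carry a C6-C4 bond order of 0.38 at the transition state and a C6-C8 bond order of 0.40. Around the ring the saddle point has a C8-C9 bond order of 1.31 and a C1-C5 bond order of 1.40, next to a C4-C1 bond order of 1.38 and a C5-C9 bond order of 1.46.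

Charges come next, atom by atom. C6 has 0.37 e on C6 at the reactant end of the path and 0.36 e on C6 at the transition state. C8 has -0.02 e on C8 at the reactant end of the path and 0.00 e on C8 at the transition state. C4 has -0.16 e on C4 at the reactant end of the path and -0.16 e on C4 at the transition state.

That leaves the look of the top of the climb. C6-C4 has covered 40% of the way to its product bond order, and C6-C8 has covered 57% of the way to its product bond order. At the transition state, C6-C8 is further along than C6-C4. On average the two forming and breaking bonds stand at 49% of their change in bond order at the transition state. The blind forecast that the transition state would be central holds: this is a central transition state.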